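The reacting atoms of `C/N=[C:6](/N)[C:3](=[O:8])[C:4]#N` make up a chain of three carbons with an oxygen on its middle member. C6 is the central carbon of an amidine unit: it carries a double bond to a nitrogen bearing a methyl group and a single bond to an amino nitrogen. C3, its neighbour in the chain, is a carbonyl carbon doubly bonded to O8. C4, the other neighbour of C3, is the carbon of a cyano group, with its triple bond to an unlabelled nitrogen. The reaction as drawn is `C/N=[C:6](/N)[C:3](=[O:8])[C:4]#N>>[O+:8]#[C-:3].C/N=[C:6](/N)[C:4]#N`. The bonds that change in this step: a carbon-carbon bond forms, two carbon-carbon bonds break and a carbon-oxygen double bond becomes a triple bond; the members of its class, steps that start from one molecule, drawn from two public data sets and recomputed here, share this pattern. The sorting looks at the changing bonds and at which of them share an atom, at nothing beyond in the molecule; the members hold up to 10 non-hydrogen atoms. The step takes one molecule to two. C3 starts out bonded to C6, C4 and O8. In the same step C6-C3 and C3-C4 break, the new bond C6-C4 forms, and C3-O8 rises to a triple bond. At the saddle point a ring of three labelled atoms stands, made of C3, C4 and C6, and O8 lies outside it. In the product `C/N=[C:6](/N)[C:4]#N`, C6 bears the cyano group directly. The second product, `[C-:3]#[O+:8]`, is carbon monoxide: C3 now has O8 as its sole partner and bears a formal negative charge, and O8 bears a formal positive charge. In this class one molecule passes through the saddle point; level, geometries and harmonic frequencies: B3LYP-D3(BJ)/def2-SVP; an ideal gas, 298.15 K, 1 atm; barriers count from the minimum at the reactant end of the path. From electronic to Gibbs free energy a barrier adds three changes: zero-point energy, thermal enthalpy, and entropy times minus the temperature. This step's barrier: 69.4 kcal/mol in electronic energy, 66.0 kcal/mol in free energy; the correction is -3.4 kcal/mol. -1.0 kcal/mol is the entropy term by itself: translation and nearly all rotation of the single molecule carry through to the saddle point unchanged. 36 steps counted for the class: a median correction of -3.1 kcal/mol, four in five between -4.4 kcal/mol and -2.2 kcal/mol; this step's correction lies inside that range. The rule to carry over: electronic barrier less 3.1 kcal/mol gives the barrier in free energy, within 1.3 kcal/mol for at least four in five counted steps. Here: 69.4 kcal/mol less 3.1 kcal/mol leaves 66.3 kcal/mol, against 66.0 kcal/mol computed: 0.3 kcal/mol apart, inside the margin.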